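The forecaster's first thought on seeing `CN(C)C(=O)[C:6]1=[C:4](C(F)(F)F)[CH2:9][S:5](=O)(=O)[CH2:3]1>>CN(C)C(=O)[C:6]([C:4](C(F)(F)F)=[CH2:9])=[CH2:3].O=[S:5]=O` was that the electronic energy should climb before the fragments part, since nothing else would form. The step drawn here, read from left to right, is a cheletropic loss of sulfur dioxide from a 3-sulfolene to a diene.

I read the drawing before going on. The reactant is a five-membered ring. S5 carries two oxygens and is bonded to C3 and to C9. C6 bears the dimethylamide group. C4 bears the trifluoromethyl group. C3 sits next to C6, and C9 sits next to C4. C9-S5 breaks. C3-S5 breaks. C9-C4 rises to a double bond, C6-C3 rises to a double bond, and C4-C6 drops to a single bond. That is all I can read off the structures, and I commit to it.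

Now I follow the forecaster's reasoning. The forecaster expected the diene and the sulfur dioxide to lie above the ring in electronic energy. That should push the transition state toward the middle of the path. The forecaster mistakenly reasoned that the ring would hold the two groups apart; in fact the ring locks them side by side on the C4-C6 double bond, while the open diene can twist them apart. Following its premise, the forecaster expected them to be forced close together on the inner carbons of the diene, and that should raise the barrier on top of the cost of breaking the two bonds. The forecaster concluded on a single figure for the barrier.

The two bonds came next. The forecaster reasoned that they need not break in step. The forecaster thought the amide carbonyl on C6 could stabilize radical or anionic character developing at C3, but was probably mistaken, since C6 would be the middle carbon of the allyl unit and such character does not spread into a group there. It expected C3-S5 to be the more advanced and the longer of the two. C9-S5 was thought to trail at a shorter length. Both should be stretched and neither separated, and the transition state should be central.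

I turn to the calculation now, one question at a time. Energies are given in electronic energy at ωB97M-V/def2-TZVP//B3LYP-D3(BJ)/def2-SVP in the gas phase, unless something else is named, and a barrier is counted from the minimum at the reactant end of the path.

How high is the pass? The calculation gives a barrier in electronic energy above the minimum at the reactant end of the path at ωB97M-V/def2-TZVP//B3LYP-D3(BJ)/def2-SVP in the gas phase that comes to 36.0 kcal/mol. The blind forecast of 36.0 kcal/mol for the barrier in electronic energy above the minimum at the reactant end of the path at ωB97M-V/def2-TZVP//B3LYP-D3(BJ)/def2-SVP in the gas phase was exactly right, which counts as a hit.

I write that down and move on. How do the two ends of the path compare? The computed path has a 14.6 kcal/mol reaction energy in electronic energy between the minima at the two ends of the path at ωB97M-V/def2-TZVP//B3LYP-D3(BJ)/def2-SVP in the gas phase. What lies between them? The path runs in one stage.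

On to the lengths. I begin at the ring, where the optimised structure has C9-S5 measuring 1.84 Å at the reactant end of the path and C3-S5 measuring 1.84 Å. I go to the top of the path and take one bond at a time. The optimised structure there has C9-S5 measuring 2.41 Å at the transition state. The forecast of 2.25 Å for C9-S5 was 0.16 Å too short. I take the other bond now. It comes out as C3-S5 measuring 2.25 Å. As for this second distance, the forecast of 2.45 Å for C3-S5 was 0.20 Å too long.

Lengths alone leave me short of a picture of the bonding, so I need two more measures. Charges are IAO charges and bond orders are Wiberg bond orders in the IAO basis, at B3LYP-D3(BJ)/def2-SVP.

I start with the breaking bonds. Here, the bond order of C9-S5 at the transition state, 0.30, is smaller than that of C3-S5, 0.38. Then the carbon frame. The calculation has a bond order of 1.42 for C9-C4 at the transition state, a bond order of 1.34 for C6-C3 and a bond order of 1.40 for C4-C6.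

Charges only speak in pairs, so I keep each atom with its own starting value. For the sulfur I set S5 with a charge of 1.92 e at the reactant end of the path beside S5 with a charge of 1.52 e at the transition state. For one end carbon I set C9 with a charge of -0.44 e at the reactant end of the path beside C9 with a charge of -0.30 e at the transition state. For the other end carbon I set C3 with a charge of -0.44 e at the reactant end of the path beside C3 with a charge of -0.33 e at the transition state.

One question remains. How far have the breaking bonds come at the top? C9-S5 has made 61% of its change in bond order, and C3-S5 has made 49% of its change in bond order. The forecast that C3-S5 would be the more advanced and the longer of the two does not hold. On average the two breaking bonds stand at 55% of their change in bond order. The calculation adds a synchronicity of 0.89 at the transition state. The blind forecast that the transition state would be central holds: the saddle point is central.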